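`COc1ccc([N+:5]([BH3-:1])=[CH2:7])cc1>>COc1ccc([N:5]([BH2:1])[CH3:7])cc1`

`Brc1ccc([N+:5]([BH3-:1])=[CH2:7])cc1>>Brc1ccc([N:5]([BH2:1])[CH3:7])cc1`

The pair shown is made of two reactions of a single class: each time, from left to right as drawn, a hydride shift from boron to carbon in the Lewis adduct of a borane and an imine.

A single substituent separates the two reactions: the aryl ring on N5 carries a methoxy group in the 4-methoxyphenyl member and a bromine atom in the 4-bromophenyl member. On the left-hand side of each reaction stands the adduct. There N5 bears the aryl ring, is joined by a double bond to the methylene carbon C7, and is joined by a single bond to B1, a boron atom with three hydrogens, H1 among them. N5 carries a formal positive charge and B1 a formal negative charge. On the right-hand side, N5 bears the aryl ring, B1, now with two hydrogens, and C7, now a methyl carbon. In both members H1-C7 forms, B1-H1 breaks, and C7-N5 drops to a single bond. The formal charges on N5 and B1 are gone from the right-hand side. On both sides the varied group stands at the ring carbon para to the one bonded to N5, further off from the atoms whose bonds change, with the aryl ring between it and N5.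

Structures are not part of the comparison: reactants and products are those optimised at B3LYP-D3(BJ)/def2-SVP for both levels; only the level changes; the reaction energies stay electronic and in the gas phase; reaction energies are ranked with their signs, the more negative being the lower, and not ranked at 1.0 kcal/mol or less apart; both reaction energies are defined alike: the difference between the reactant and the product, each at its lowest located minimum, with the left-hand side subtracted.

The reaction energies at B3LYP-D3(BJ)/def2-SVP are -30.4 kcal/mol (the 4-methoxyphenyl member) and -32.4 kcal/mol (the 4-bromophenyl member); the two differ by 2.0 kcal/mol, with the 4-bromophenyl member the lower.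

For the reaction energy at ωB97M-V/def2-TZVP the calculation returns -31.0 kcal/mol for the 4-methoxyphenyl member and -32.7 kcal/mol for the 4-bromophenyl member; the 4-bromophenyl member's reaction energy is the lower of the two, by 1.7 kcal/mol.

On paper, the 4-bromophenyl member's reaction forwards and the 4-methoxyphenyl member's backwards add up to an exchange, whose energy is the 4-bromophenyl member's reaction energy less the 4-methoxyphenyl member's.

Between B3LYP-D3(BJ)/def2-SVP and ωB97M-V/def2-TZVP the shifts in reaction energy are -0.6 kcal/mol for the 4-methoxyphenyl member, -0.3 kcal/mol for the 4-bromophenyl member; the difference reads -2.0 kcal/mol at B3LYP-D3(BJ)/def2-SVP and -1.7 kcal/mol at ωB97M-V/def2-TZVP and so changes by 0.3 kcal/mol.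

In this class, where 130 pairs of 95 reactions are counted, a reaction energy shifts by 0.3 kcal/mol in the median, a difference by 0.3 kcal/mol (sizes only); eight in ten differences change by 0.6 kcal/mol at most; of 86 pairs with a lower member at B3LYP-D3(BJ)/def2-SVP, that member is still the lower at ωB97M-V/def2-TZVP in 79, the other one in none, and the call is too close in 7; this pair is one of the pairs counted for the class.

In the case of one more pair from this class, no correction is applied: the difference at B3LYP-D3(BJ)/def2-SVP is taken over at ωB97M-V/def2-TZVP, and eight times out of ten that misses by 0.6 kcal/mol or less; in 79 of the 86 ranked pairs the lower member stays the same; here the difference is no steadier than a single reaction energy, whose median shift is 0.3 kcal/mol against 0.3 kcal/mol; the 0.6 kcal/mol reflects how the differences scatter, not how accurate either level is.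

The rule, applied to this pair, misses by 0.3 kcal/mol, within the 0.6 kcal/mol allowed; the ranking is the same both times: the 4-bromophenyl member lies lower at B3LYP-D3(BJ)/def2-SVP and at ωB97M-V/def2-TZVP.

How often such an estimate holds was counted on some computed cases of the class; for further cases it may hold less often.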